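Student: What happens to the atoms when this ketene with its acid chloride group meets a ketone that carries a trifluoromethyl group?

Tutor: Good question, so let us take it slowly and start with what is drawn: `Cl[C:4]([CH:9]=[C:3]=[O:2])=[O:8].C[C:6](C(F)(F)F)=[O:10]>>C[C@:6]1(C(F)(F)F)[O:8][C:4](Cl)=[CH:9][C:3](=[O:2])[O:10]1`. Without the labels, the left side is `O=C=CC(=O)Cl` and `CC(=O)C(F)(F)F`, and the right side is `C[C@@]1(C(F)(F)F)OC(=O)C=C(Cl)O1`.

In `[O:2]=[C:3]=[CH:9][C:4](=[O:8])Cl` three carbons form a chain. C4, at one end, carries the chlorine and the doubly bonded O8. C9, in the middle, carries one hydrogen. C3, at the other end, is the ketene carbon, doubly bonded to C9 and to O2. In `C[C:6](=[O:10])C(F)(F)F` the carbonyl carbon C6 carries a methyl group and a trifluoromethyl group, and it is doubly bonded to O10.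

Now compare the two sides. Two new bonds are drawn, O8-C6 and C3-O10. Walk round the ring in the drawing: C6, O8, C4, C9, C3, O10, and back to C6. The ring of `C[C@@:6]1(C(F)(F)F)[O:10][C:3](=[O:2])[CH:9]=[C:4](Cl)[O:8]1` has six members, two of them oxygens. The chlorine stays on C4, the methyl and trifluoromethyl groups stay on C6, and O2 stays outside the ring as the carbonyl oxygen on C3. C4-C9 rises to a double bond. O8-C4 drops to a single bond, C9-C3 drops to a single bond, and C6-O10 drops to a single bond.

As drawn, from left to right, this step is a [4+2] cycloaddition of an alpha-oxoketene with a carbonyl compound to a 1,3-dioxin-4-one.

One convention for what comes next: energies are given in electronic energy at B3LYP-D3(BJ)/def2-SVP in the gas phase, unless something else is named, and a barrier is counted from the complex of the two partners. For the bonds, bond orders are Wiberg bond orders in the IAO basis and charges are IAO charges.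

Now follow two pairs of atoms along the path: O8 with C6, and C3 with O10. At 25% of the stretch of the path in which the bonds change the electronic energy at B3LYP-D3(BJ)/def2-SVP in the gas phase is 7.4 kcal/mol above the complex of the two partners, with O8-C6 at 2.29 Å (bond order 0.08), C3-O10 at 2.16 Å (0.15).

Where does the transition state lie? The transition state comes at 54% of the stretch of the path in which the bonds change.

How high is that saddle point? The calculation gives a 9.3 kcal/mol barrier in electronic energy above the complex of the two partners at B3LYP-D3(BJ)/def2-SVP in the gas phase. Beside it stands a 13.1 kcal/mol barrier in electronic energy above the complex of the two partners at ωB97M-V/def2-TZVP//B3LYP-D3(BJ)/def2-SVP in the gas phase.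

How far have the bond changes come at the transition state? Judged by how far the bond changes have come at the transition state, 31% on average (under 40% early, over 60% late), the transition state is early; the per cent of the stretch says where it lies on the way, which is another measure. Along the path the bonds change in one stage.

Now return to O8-C6 and C3-O10. At 74% of the stretch of the path in which the bonds change the electronic energy at B3LYP-D3(BJ)/def2-SVP in the gas phase is 5.3 kcal/mol above the complex of the two partners, with O8-C6 at 1.84 Å (bond order 0.49), C3-O10 at 1.60 Å (0.65).

The point at 74% of that stretch is not the path's end: its energy stands 17.2 kcal/mol above the minimum at the product end of the path. The step has a reaction energy of -11.9 kcal/mol in electronic energy between the minima at the two ends of the path at B3LYP-D3(BJ)/def2-SVP in the gas phase.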